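`C1C2([CH2:3][N:2]([C:1](=[O:5])[CH:4]3CCN(CC3)C3CCC3)[CH2:6]C2)CCN(C1)C(=O)c1ccccc1`

Begin with the rings: a piperidine and a pyrrolidine share one spiro carbon, the piperidine nitrogen carries a benzoyl group, and the pyrrolidine nitrogen, N2, carries the carbonyl carbon C1, which leads on to C4 of another piperidine, whose nitrogen bears a cyclobutyl ring. You asked what it takes to turn that last amide. Here is the molecule: `C1C2([CH2:3][N:2]([C:1](=[O:5])[CH:4]3CCN(CC3)C3CCC3)[CH2:6]C2)CCN(C1)C(=O)c1ccccc1` The moving part is C1-N2, the bond joining the carbonyl carbon to the pyrrolidine nitrogen. The motion is a turn around the bond from carbon to nitrogen in a tertiary amide. On N2 sit two ring methylene groups, C3 bonded to the spiro carbon and C6 bonded to another methylene, while C1 holds O5 and C4. Behind both geometries and energies stands a neural network potential named OrbMol v2.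

A forecaster worked from the drawing and the motion alone. The forecaster reasoned that C1-N2 had partial double-bond character, and that turning it broke the overlap between the nitrogen lone pair and the carbonyl, leaving N2 pyramidal at the saddle on a stretched axis. A five-membered ring amide, the forecaster thought, delocalised well, its nitrogen tied nearly flat by the ring, and that argued for a fairly high barrier. Against this, the secondary carbon C4 crowded the planar form, twisting relieved that strain, and the gas phase withheld the help a polar medium gave the more polar planar form. C3 sat next to the spiro carbon and seemed more encumbered than C6, so the forecaster judged that the piperidine ring preferred to lie beside C6, leaving C3 facing O5. That arrangement was the end state, which the forecaster placed just below the start, by a tiny margin, as the spiro centre stood a bond away from the contact.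

Now the calculation. Gas-phase electronic energy is meant, counted from the starting minimum. It gives a barrier of 18.5 kcal/mol. The barrier rests on one initial conformer. The guess of 16.5 kcal/mol for the barrier proved 2.0 kcal/mol too low. The profile also gives a barrier of 15.9 kcal/mol for the way back. The step ends 2.6 kcal/mol above its start. The guess for end minus start, -0.2 kcal/mol, ended up 2.8 kcal/mol too low.

Turn next to the geometry. In the starting form C6 stands on the side of O5, and in the final form C3 does. The torsion O5-C1-N2-C6 reads 63° at the top of the barrier, against about 0° in the starting form and about 165° in the final form. The torsion O5-C1-N2-C3 is about 180° in the starting form, -60° at the top of the barrier and about 10° in the final form. At the top of the barrier both groups on N2 lean toward O5, one on each face of the carbonyl plane. C1-N2 passes from 1.36 Å through 1.44 Å at the top of the barrier to 1.36 Å. On the axis at the transition state the forecaster said 1.45 Å, which is 0.01 Å too long. The sum of the three bond angles at N2 moves from 360° through about 335° at the top of the barrier to 356°. Around the carbonyl carbon, two further bonds deserve a look. C1-O5 is 1.21 Å at the top of the barrier, against 1.22 Å in the starting form and 1.22 Å in the final form. At the top of the barrier C1-C4 stands at 1.50 Å; it is 1.52 Å in the starting form and 1.52 Å in the final form. C1-C4 turns as well on the way. As for the energies themselves, keep their origin in mind. The potential approximates ωB97M-V/def2-TZVPD. A last limit concerns the search itself. Just one of the two paths over the top was computed.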